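Two bonds have to be made in `COC(=O)[C:1]#[N+:4][S-:2].C[CH:3]=[O:5]>>COC(=O)[C:1]1=[N:4][S:2][O:5][C@@H:3]1C`: C1-C3 and S2-O5. In the same step C3-O5 drops to a single bond, and C1-N4, drawn as a triple bond, drops to a double bond. In the drawn reactant `COC(=O)[C:1]#[N+:4][S-:2]`, C1 carries the ester group, N4 a formal positive charge and S2 a formal negative charge. The partner `C[CH:3]=[O:5]` brings a carbonyl group whose carbon, C3, carries a methyl group and a hydrogen. The drawn product `COC(=O)C1=NSO[C@@H]1C` is uncharged at every atom and contains a five-membered ring of two carbons, nitrogen, sulfur and oxygen. The ester group and the methyl group stand on neighbouring ring carbons.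

As drawn, from left to right, this step is a 1,3-dipolar cycloaddition of a nitrile sulfide to a carbonyl group. This way round is one of two ways in which these two partners could add; calculation alone does not settle which way such partners take in an experiment.

How high is the barrier of this step, and what value does it take when the kind of energy changes? What do other levels of theory make of the same geometries, and what happens to the barrier in a continuum medium?

Unless something else is named, an energy here is an electronic energy at ωB97M-V/def2-TZVP on geometries from B3LYP-D3(BJ)/def2-SVP in the gas phase and a barrier is counted from the separated molecules. On that footing the saddle point stands at a barrier of 15.8 kcal/mol above the separated molecules, in electronic energy at ωB97M-V/def2-TZVP//B3LYP-D3(BJ)/def2-SVP in the gas phase. With the vibrational zero point included, the calculation gives a barrier of 17.2 kcal/mol above the separated molecules, in electronic energy with zero-point energy at ωB97M-V/def2-TZVP//B3LYP-D3(BJ)/def2-SVP in the gas phase. The enthalpy of activation is the enthalpy difference between the transition state and the separated reactants. For this step it comes to a barrier of 16.3 kcal/mol above the separated molecules, in enthalpy at ωB97M-V/def2-TZVP//B3LYP-D3(BJ)/def2-SVP in the gas phase. The next kind of energy brings a barrier of 30.0 kcal/mol above the separated molecules, in free energy (harmonic, 1 atm) at ωB97M-V/def2-TZVP//B3LYP-D3(BJ)/def2-SVP in the gas phase. A separate treatment of the low modes gives a barrier of 30.2 kcal/mol above the separated molecules, in free energy (low modes after Grimme, 1 atm) at ωB97M-V/def2-TZVP//B3LYP-D3(BJ)/def2-SVP in the gas phase. A change of standard state then gives a barrier of 28.1 kcal/mol above the separated molecules, in free energy (harmonic, 1 M) at ωB97M-V/def2-TZVP//B3LYP-D3(BJ)/def2-SVP in the gas phase. With the low-mode treatment, the same change gives a barrier of 28.3 kcal/mol above the separated molecules, in free energy (low modes after Grimme, 1 M) at ωB97M-V/def2-TZVP//B3LYP-D3(BJ)/def2-SVP in the gas phase.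

The geometries now stay as they are and the level of theory changes: with the saddle point and the minima on both sides kept as optimised at B3LYP-D3(BJ)/def2-SVP, the barrier in electronic energy above the separated molecules in the gas phase comes to 12.0 kcal/mol at B3LYP-D3(BJ)/def2-SVP, 18.6 kcal/mol at B3LYP/6-31G(d), 10.7 kcal/mol at PBE0-D3(BJ)/def2-SVP, 12.5 kcal/mol at PBE0-D3(BJ)/def2-TZVP and 15.8 kcal/mol at ωB97M-V/def2-TZVP. Taken one level at a time, set against B3LYP-D3(BJ)/def2-SVP, B3LYP/6-31G(d)//B3LYP-D3(BJ)/def2-SVP raises the barrier, counted from the separated molecules, by 6.6 kcal/mol; both barriers are in electronic energy in the gas phase. Next, set against B3LYP-D3(BJ)/def2-SVP, PBE0-D3(BJ)/def2-SVP//B3LYP-D3(BJ)/def2-SVP lowers the barrier, counted from the separated molecules, by 1.3 kcal/mol; both barriers are in electronic energy in the gas phase. The last comparison in this series is this: set against B3LYP-D3(BJ)/def2-SVP, PBE0-D3(BJ)/def2-TZVP//B3LYP-D3(BJ)/def2-SVP moves the barrier, counted from the separated molecules, by 0.5 kcal/mol: the two values count as about the same; both barriers are in electronic energy in the gas phase.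

Two continuum models of two solvents come last. For the polar nitrile solvent, going from the gas phase to a conductor-like polarizable continuum model of acetonitrile at B3LYP-D3(BJ)/def2-SVP, in electronic energy, raises the barrier, counted from the separated molecules, by 2.1 kcal/mol. The second model of that solvent gives a further figure: going from the gas phase to the SMD (solvation model based on density) continuum model of acetonitrile at B3LYP-D3(BJ)/def2-SVP, in electronic energy, raises the barrier, counted from the separated molecules, by 2.6 kcal/mol. For the aromatic solvent, going from the gas phase to a conductor-like polarizable continuum model of toluene at B3LYP-D3(BJ)/def2-SVP, in electronic energy, raises the barrier, counted from the separated molecules, by 1.1 kcal/mol. Its second model completes the set: going from the gas phase to the SMD (solvation model based on density) continuum model of toluene at B3LYP-D3(BJ)/def2-SVP, in electronic energy, raises the barrier, counted from the separated molecules, by 2.1 kcal/mol.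

The path ends with a reaction energy of -11.4 kcal/mol between the minima at the two ends of the path, in electronic energy at B3LYP-D3(BJ)/def2-SVP in the gas phase. The same path has a reaction energy of -25.3 kcal/mol between the minima at the two ends of the path, in electronic energy at ωB97M-V/def2-TZVP//B3LYP-D3(BJ)/def2-SVP in the gas phase.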